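The bonds that have to be made and broken carry their atom labels in the reaction as drawn: `[BH3-:1][NH3+:9].FC(F)(F)c1cccc([N:8]=[CH2:4])c1>>[BH2:1][NH2:9].FC(F)(F)c1cccc([NH:8][CH3:4])c1`. The step drawn here, read from left to right, is a transfer of two hydrogens from an amine borane to an imine. Two bonds are new on the product side, H9-N8 and H1-C4, and two are gone, H9-N9 and B1-H1. On the left stands the amine borane `[BH3-:1][NH3+:9]`, in which B1 and N9 are joined. B1 carries three hydrogens and a formal negative charge, and N9 carries three hydrogens and a formal positive charge. H1 is one of the hydrogens on B1, and H9 is one of those on N9. The imine `[CH2:4]=[N:8]c1cccc(C(F)(F)F)c1` stands beside it. Its C4 is a methylene end, double-bonded to N8, and N8 is attached to a benzene ring that bears a trifluoromethyl group meta to N8. H1 passes from B1 to C4, and H9 passes from N9 to N8. C4-N8 drops to a single bond. On the right, `[BH2:1][NH2:9]` has two hydrogens on B1 and two on N9, and neither atom bears a formal charge. In `[CH3:4][NH:8]c1cccc(C(F)(F)F)c1`, C4 is a methyl group with the former H1 as its third hydrogen, and N8 holds C4, the former H9 and the ring.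

A reaction energy is the difference between the separate, relaxed molecules of the two sides; only the level of the energy changes: the geometries are those of B3LYP-D3(BJ)/def2-SVP; electronic energies in the gas phase are used throughout. This step's reaction energy is -36.9 kcal/mol at B3LYP-D3(BJ)/def2-SVP and -35.3 kcal/mol at B3LYP-D3(BJ)/def2-TZVP, a shift of +1.6 kcal/mol. In this class, with 127 steps counted, shifts run from +0.5 kcal/mol to +1.8 kcal/mol in eight cases of ten, with a median of +1.1 kcal/mol; among those counted, this step lies inside that span. Given a further step of the class, the estimate of the reaction energy at B3LYP-D3(BJ)/def2-TZVP is the value at B3LYP-D3(BJ)/def2-SVP plus 1.1 kcal/mol; the margin is 0.7 kcal/mol (how far the span above reaches from its median); it is the shift's spread that the margin measures: how near either level comes to the true value is another matter. Worked on this step, -36.9 kcal/mol plus 1.1 kcal/mol makes -35.8 kcal/mol; the calculation at B3LYP-D3(BJ)/def2-TZVP has -35.3 kcal/mol, a gap of 0.5 kcal/mol, inside the margin.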